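`CC(C)/[CH:8]=[S+:6]/[O-:2].Fc1c(F)c(F)c([CH:4]=[CH2:5])c(F)c1F>>CC(C)[C@H:8]1[S:6][O:2][C@@H:4](c2c(F)c(F)c(F)c(F)c2F)[CH2:5]1`

`CC(C)/[CH:8]=[S+:6]/[O-:2].C1CC([CH:4]=[CH2:5])C1>>CC(C)[C@@H:8]1[S:6][O:2][C@H:4](C2CCC2)[CH2:5]1`

One class holds both reactions shown: taken from left to right as drawn, either one is a 1,3-dipolar cycloaddition of a sulfine (a thiocarbonyl oxide) to an alkene.

The single change between the two reactions is the group on C4: a pentafluorophenyl group in the pentafluorophenyl member, a cyclobutyl group in the cyclobutyl member. On the left-hand side of each reaction stand two molecules. One is the sulfine, in which C8 carries an isopropyl group and a hydrogen and is doubly bonded to S6, with a formal positive charge on S6 and a formal negative charge on O2. The other is a terminal alkene, with a C5 methylene end doubly bonded to C4. On the right-hand side stands one molecule without formal charges: a saturated ring of five atoms in the sequence S6, O2, C4, C5, C8, with C8 bonded to S6. In both reactions, C8-C5 is a new bond and O2-C4 is a new bond. Two double bonds are gone: C8-S6 drops to a single bond, and C5-C4 drops to a single bond. The changed group is bonded directly to C4, an atom whose bonds change: an alkene carbon on the left-hand side, the ring carbon bonded to O2 on the right-hand side. In the pentafluorophenyl member, the link to C4 is through a carbon of a six-membered ring bearing five fluorines; in the cyclobutyl member, it is through a carbon of a four-membered ring.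

Lower means more negative or less positive, and a lower member is named only where the two differ by more than 1.0 kcal/mol; reactants and products keep the structures optimised at B3LYP-D3(BJ)/def2-SVP, where their harmonic frequencies are computed as well; one definition serves both members: right-hand side less left-hand side, taken between the separate, relaxed molecules of the two sides; what is compared throughout is the reaction energy at B3LYP-D3(BJ)/def2-SVP in the gas phase; in the zero-point-corrected energy each molecule's electronic energy is raised by the zero-point energy of its harmonic vibrations.

Taken in electronic energy, the reaction energy is -42.1 kcal/mol in the pentafluorophenyl member's case and -47.9 kcal/mol in the cyclobutyl member's; the two differ by 5.8 kcal/mol, with the cyclobutyl member the lower.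

In the zero-point-corrected energy, -37.7 kcal/mol is computed as the reaction energy of the pentafluorophenyl member, -43.1 kcal/mol as that of the cyclobutyl member; the two differ by 5.4 kcal/mol, with the cyclobutyl member the lower.

Run the cyclobutyl member's reaction forwards and the pentafluorophenyl member's backwards, on paper: the energy of that exchange is the cyclobutyl member's reaction energy less the pentafluorophenyl member's.

On going from electronic energy to the zero-point-corrected energy the reaction energy of the pentafluorophenyl member shifts by +4.4 kcal/mol, the one of the cyclobutyl member by +4.8 kcal/mol; that takes the difference from -5.8 kcal/mol to -5.4 kcal/mol: a change of 0.4 kcal/mol.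

In this class, where 480 pairs of 376 reactions are counted, one reaction energy shifts by 4.8 kcal/mol and a pair's difference by 0.2 kcal/mol (median sizes); in eight pairs out of ten the difference changes by 0.4 kcal/mol at most; 374 pairs can be ranked in electronic energy, and in the zero-point-corrected energy the ranking is unchanged in 360, reversed in none and lost, as too close, in 14; this pair was itself counted.

For one more pair from the class, take the difference as it stands in electronic energy and use that value in the zero-point-corrected energy: eight pairs out of ten stay within 0.4 kcal/mol; the lower member stays the lower in 360 of 374 pairs that can be ranked; the 0.2 kcal/mol of a difference compares with 4.8 kcal/mol for a reaction energy on its own: at least double; what is measured is the change of the kind of energy, not the error of the harmonic treatment.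

Carried over unchanged, this pair's difference would be off by 0.4 kcal/mol, within the 0.4 kcal/mol allowed; the ranking is the same both times: the cyclobutyl member lies lower in electronic energy and in the zero-point-corrected energy.

How often such an estimate holds was counted on some computed cases of the class; for further cases it may hold less often.

The def2-SVP basis is too small for the bonds of oxidised sulfur. The electronic reaction energies are better taken from ωB97M-V/def2-TZVP, which on the same geometries gives -34.9 kcal/mol for the pentafluorophenyl member and -39.0 kcal/mol for the cyclobutyl member.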